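The forecaster could see the structures, the bonds that change, the level, the medium and what was asked; the calculation's numbers stayed hidden from it. The step as drawn runs `Cl[C:3]([CH:9]=[CH2:6])=[CH2:1].C[C:7](C=O)=[CH2:5]>>C[C@:7]1(C=O)[CH2:1][C:3](Cl)=[CH:9][CH2:6][CH2:5]1`. As drawn, from left to right, this step is a Diels-Alder reaction. Partner A is `[CH2:6]=[CH:9][C:3](=[CH2:1])Cl`, which bears C1, C3, C6 and C9, and partner B is `[CH2:5]=[C:7](C)C=O`, which bears C5 and C7.

What can be read off the drawing? C3 bears the chlorine. C7 bears a methyl group and the formyl group. C1 and C6 are the methylene ends of partner A, and C5 is the methylene end of partner B. C6-C5 and C1-C7 are the two bonds that form, and a ring of six carbons closes. As drawn, C9-C3 rises to a double bond. C3-C1, C6-C9 and C5-C7 each drop to a single bond.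

Three questions stand open at this point: how long the two forming bonds are at the saddle point, how high that saddle point stands, and where on the path it lies. The forecaster reasoned that joining C1 to the substituted carbon C7 would be the less natural pairing of the larger frontier-orbital lobes. It expected this orientation to pay for that in the barrier. The forecaster judged that the barrier should stand noticeably above that of a plain diene with a simple enal. The forecaster expected C6-C5 to be the shorter bond, because the formyl group should build the largest coefficient at C5. It expected C1-C7 to be the longer bond, because C7 would become a quaternary centre. The forecaster concluded that the two partial bonds would average a typical distance, and that the transition state would stand central along the path.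

Is there an intermediate between the two ends? The path runs in one stage, and the saddle point carries a single imaginary frequency of 439i cm-1.

What, then, are the distances in that structure? The optimised geometry has a C6-C5 distance of 2.06 Å at the transition state. The forecast of 2.12 Å for C6-C5 proved 0.06 Å too long, which counts as a hit. At the other pair of termini the same geometry shows a C1-C7 distance of 2.58 Å. The forecast of 2.50 Å for C1-C7 proved 0.08 Å too short, which counts as a hit. The yardstick for both is the finished ring, where the path ends with a C6-C5 distance of 1.54 Å at the product end of the path and a C1-C7 distance of 1.56 Å.

How high is the pass? What follows is electronic energy at ωB97X-D/def2-SVP on geometries from B3LYP-D3(BJ)/def2-SVP in the gas phase, with each barrier counted from the separated molecules, wherever nothing else is named. With the saddle point and the minima on both sides kept as optimised at B3LYP-D3(BJ)/def2-SVP, the barrier in electronic energy above the separated molecules in the gas phase comes to 12.5 kcal/mol at B3LYP-D3(BJ)/def2-SVP, 10.8 kcal/mol at PBE0-D3(BJ)/def2-SVP, 13.4 kcal/mol at PBE0-D3(BJ)/def2-TZVP, 18.1 kcal/mol at ωB97X-D/6-311+G(d,p) and 16.6 kcal/mol at ωB97X-D/def2-SVP. The blind forecast of 23.0 kcal/mol for the barrier in electronic energy above the separated molecules at ωB97X-D/def2-SVP//B3LYP-D3(BJ)/def2-SVP in the gas phase proved 6.4 kcal/mol too high. Across the whole step stands a reaction energy that comes to -51.0 kcal/mol between the separate, relaxed molecules of the two sides, in electronic energy at ωB97X-D/def2-SVP//B3LYP-D3(BJ)/def2-SVP in the gas phase.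

Which frontier pairing has the narrower gap? The gap from the HOMO of partner A to the LUMO of partner B at B3LYP-D3(BJ)/def2-SVP, 4.9 eV, is smaller than the gap from the HOMO of partner B to the LUMO of partner A at B3LYP-D3(BJ)/def2-SVP, 5.8 eV. The pair in question consists of the HOMO of partner A at -6.7 eV at B3LYP-D3(BJ)/def2-SVP and the LUMO of partner B at -1.9 eV at B3LYP-D3(BJ)/def2-SVP.

Does charge cross between the partners on the way up? By bond order is meant the Wiberg bond order in the IAO basis, by charge the IAO charge, at B3LYP-D3(BJ)/def2-SVP. Partner A has given up 0.07 e of charge at the transition state, and partner B has taken up 0.07 e of charge at the transition state.

Next comes the position of the saddle point on the path, and for that the bonds themselves have to be inspected. Along partner A the structure has a C3-C1 bond order of 1.56 at the transition state, a C6-C9 bond order of 1.45 and a C9-C3 bond order of 1.32. Partner B contributes a C5-C7 bond order of 1.42. The forming bonds stand at a C6-C5 bond order of 0.47 and a C1-C7 bond order of 0.22. C6-C5 has covered 46% of the way to its product bond order, and C1-C7 has covered 23% of the way to its product bond order. On average the two forming bonds stand at 35% of their change in bond order. The motion across the saddle point tells the same two bonds apart: of the stretching of the two forming bonds in the imaginary mode, C6-C5 makes up 75%. The structure has a synchronicity of 0.66 at the transition state. The blind forecast that the transition state would be central does not hold: this is an early transition state. On the same geometries the more reliable ωB97M-V/def2-TZVP gives this step a barrier of 19.9 kcal/mol and a reaction energy of -44.5 kcal/mol.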